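Start with what sits on the reacting atoms in `C1CC[CH:9]=[N+:4]([O-:5])C1.C/[CH:6]=[CH:8]\CC#N>>C[C@@H:6]1[C@@H:9]2CCCC[N:4]2[O:5][C@@H:8]1CC#N`. On the left stands a six-membered ring that holds a carbon-nitrogen double bond, C9-N4. N4 carries the plus charge and also bears O5, which carries the minus charge. C9 has one hydrogen and one ring methylene on it. In the alkene partner, C6 bears a methyl group and C8 bears a methylene with a cyano group on its end, and these two groups stand cis across the C6-C8 double bond. Each alkene carbon keeps one hydrogen.

As drawn, from left to right, this step is a 1,3-dipolar cycloaddition of a nitrone to an alkene.

Two bonds form, C9-C6 and O5-C8. C9-N4 drops to a single bond, and C6-C8 drops to a single bond. The product has a new five-membered ring of N4, O5, C8, C6 and C9, and this ring shares the C9-N4 bond with the six-membered ring. Three stereocentres appear in the drawn product, at C6, C8 and C9.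

The saddle point and the minima on both sides were optimised at B3LYP-D3(BJ)/def2-SVP. At the saddle point the reacting atoms form a ring of five atoms, and the calculation has this transition state as endo. For anyone planning around a number, the open questions are plain. How high is the barrier? What does each other level give on these same structures? And how far apart do the two sides of the reaction lie?

The level is B3LYP-D3(BJ)/def2-SVP in the gas phase, the energies are given in electronic energy and a barrier is counted from the separated molecules, unless something else is named.

The step costs a barrier of 8.0 kcal/mol in electronic energy above the separated molecules at B3LYP-D3(BJ)/def2-SVP in the gas phase. A single point on those structures gives a barrier of 14.6 kcal/mol in electronic energy above the separated molecules at B3LYP-D3(BJ)/def2-TZVP//B3LYP-D3(BJ)/def2-SVP in the gas phase. With the same basis set under another functional, the figure is a barrier of 12.2 kcal/mol in electronic energy above the separated molecules at PBE0-D3(BJ)/def2-TZVP//B3LYP-D3(BJ)/def2-SVP in the gas phase. A third single point, on the basis set of the geometry, comes to a barrier of 9.7 kcal/mol in electronic energy above the separated molecules at ωB97X-D/def2-SVP//B3LYP-D3(BJ)/def2-SVP in the gas phase.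

Now the two ends of the step. The level of the geometry has a -32.5 kcal/mol reaction energy in electronic energy between the separate, relaxed molecules of the two sides at B3LYP-D3(BJ)/def2-SVP in the gas phase. The first single point has a -23.8 kcal/mol reaction energy in electronic energy between the separate, relaxed molecules of the two sides at B3LYP-D3(BJ)/def2-TZVP//B3LYP-D3(BJ)/def2-SVP in the gas phase. Next comes a -32.4 kcal/mol reaction energy in electronic energy between the separate, relaxed molecules of the two sides at PBE0-D3(BJ)/def2-TZVP//B3LYP-D3(BJ)/def2-SVP in the gas phase. The third single point has a -39.4 kcal/mol reaction energy in electronic energy between the separate, relaxed molecules of the two sides at ωB97X-D/def2-SVP//B3LYP-D3(BJ)/def2-SVP in the gas phase.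

Back to the barrier: how far does each single point stand from the level of the geometry? For the first one, from B3LYP-D3(BJ)/def2-SVP to B3LYP-D3(BJ)/def2-TZVP//B3LYP-D3(BJ)/def2-SVP the barrier, counted from the separated molecules, rises by 6.6 kcal/mol; both barriers are in electronic energy in the gas phase. For the second one, from B3LYP-D3(BJ)/def2-SVP to PBE0-D3(BJ)/def2-TZVP//B3LYP-D3(BJ)/def2-SVP the barrier, counted from the separated molecules, rises by 4.2 kcal/mol; both barriers are in electronic energy in the gas phase. For the third one, from B3LYP-D3(BJ)/def2-SVP to ωB97X-D/def2-SVP//B3LYP-D3(BJ)/def2-SVP the barrier, counted from the separated molecules, rises by 1.7 kcal/mol; both barriers are in electronic energy in the gas phase.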